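`[CH:7]#[N+:4][CH2-:5].CS(=O)(=O)[C:8](C)=[CH2:1]`

Two new bonds have to be made, C7-C1 and C5-C8, in the step `[CH:7]#[N+:4][CH2-:5].CS(=O)(=O)[C:8](C)=[CH2:1]>>CS(=O)(=O)[C@:8]1(C)[CH2:5][N:4]=[CH:7][CH2:1]1`. The step drawn here, read from left to right, is a 1,3-dipolar cycloaddition of a nitrile ylide to an alkene.

One partner is a nitrile ylide, a chain of three heavy atoms: C7, N4 and C5. C7 is a terminal carbon that carries one hydrogen and is joined to N4 by a triple bond. N4 bears the formal positive charge. C5 carries two hydrogens and the formal negative charge, and a single bond joins it to N4. Hydrogen is the only substituent on either end of this chain.

The other partner is an alkene with its double bond between C1 and C8. C1 is a methylene end with two hydrogens. C8 carries no hydrogen; it bears a methyl group and a methylsulfonyl group, attached through sulfur. All the substitution of this alkene therefore stands on one carbon.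

The new bonds pair the ends of the chain with the ends of the alkene: C7 goes to the methylene end C1, and C5 goes to the substituted carbon C8. Nothing drawn in the reactants is broken outright; the other changes are changes of bond order. C1-C8 drops to a single bond. Between C7 and N4 the triple bond of the drawing gives way to a double bond, and the formal charges disappear. What is new in the product is a neutral five-membered ring holding that carbon-nitrogen double bond, with C8 now a stereocentre that bears the methyl and methylsulfonyl groups.

Gas phase, electronic energies, barriers from the complex of the two partners; the geometries come from B3LYP-D3(BJ)/def2-SVP. A complex of the two molecules lies 9.0 kcal/mol below them at B3LYP-D3(BJ)/def2-SVP, and the saddle point 5.1 kcal/mol below them: counted from the separated molecules the barrier would be negative, so the barriers here count from the complex. One caution: in a basis of this size each partner borrows the other's basis functions once the two are close, which lowers the complex and the transition state by a few kcal/mol against the separated molecules (basis-set superposition). This step's barrier is 3.9 kcal/mol at B3LYP-D3(BJ)/def2-SVP and 5.6 kcal/mol at ωB97M-V/def2-TZVP: it moves by +1.7 kcal/mol. Over 193 steps of the class, computed alike, that change has a median of +1.3 kcal/mol; its middle eight tenths run from +0.5 kcal/mol to +1.9 kcal/mol: this step lies inside that span. A next step of this class computed alike: its barrier at B3LYP-D3(BJ)/def2-SVP plus the class's median, give or take 0.8 kcal/mol, is what to expect at ωB97M-V/def2-TZVP: it held in eight of ten or more of these steps. This step's own sum, 5.2 kcal/mol, misses its barrier at ωB97M-V/def2-TZVP by 0.4 kcal/mol: within the allowance; with nothing added the two barriers lie 1.7 kcal/mol apart; this step is itself among the 193 steps counted.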